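`Fc1cccc([C:2]#[N+:7][O-:6])c1.CC(=O)[C:1]#[CH:3]`

A fluorophenyl ring, with its fluorine meta to the point of attachment, sits on C2 of the nitrile oxide, and C2 is joined to N7, which carries O6 at the end of the chain. On the alkyne, an acetyl group sits on C1, and the other end, C3, bears a hydrogen. The reaction as drawn is `Fc1cccc([C:2]#[N+:7][O-:6])c1.CC(=O)[C:1]#[CH:3]>>CC(=O)[c:1]1[c:2](-c2cccc(F)c2)[n:7][o:6][cH:3]1`. The step drawn here, read from left to right, is a 1,3-dipolar cycloaddition of a nitrile oxide to an alkyne. Two bonds form, C2-C1 and O6-C3, so the acetyl-bearing C1 ends up beside the aryl-bearing C2, and the hydrogen-bearing C3 ends up on O6. The product holds a five-membered ring of C1, C2, N7, O6 and C3. C2-N7 and C1-C3 are drawn as triple bonds on the left and stand as ring bonds on the right. The saddle point and the minima on both sides were optimised at B3LYP-D3(BJ)/def2-SVP in gas phase, and at that saddle point the reacting atoms form a ring of five atoms. Every further level is a single point on those geometries. How high is the barrier, how much energy separates the two sides, and how far do those numbers differ from level to level?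

Unless something else is named, an energy here is an electronic energy at B3LYP-D3(BJ)/def2-SVP in the gas phase and a barrier is counted from the separated molecules. For the geometry's own level, the calculation gives a 6.3 kcal/mol barrier above the separated molecules, in electronic energy at B3LYP-D3(BJ)/def2-SVP in the gas phase. Between the two sides of the step lies a reaction energy that comes to -83.2 kcal/mol between the separate, relaxed molecules of the two sides, in electronic energy at B3LYP-D3(BJ)/def2-SVP in the gas phase.

What do single points at B3LYP/6-31G(d) return? They give a 12.1 kcal/mol barrier above the separated molecules, in electronic energy at B3LYP/6-31G(d)//B3LYP-D3(BJ)/def2-SVP in the gas phase. For the two sides they give a reaction energy that comes to -79.1 kcal/mol between the separate, relaxed molecules of the two sides, in electronic energy at B3LYP/6-31G(d)//B3LYP-D3(BJ)/def2-SVP in the gas phase. In electronic energy in the gas phase, the change from B3LYP-D3(BJ)/def2-SVP to B3LYP/6-31G(d)//B3LYP-D3(BJ)/def2-SVP raises the barrier, counted from the separated molecules, by 5.8 kcal/mol.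

And M06-2X/6-31G(d)? Its single points yield a 9.8 kcal/mol barrier above the separated molecules, in electronic energy at M06-2X/6-31G(d)//B3LYP-D3(BJ)/def2-SVP in the gas phase. The two sides stand at a reaction energy that comes to -89.7 kcal/mol between the separate, relaxed molecules of the two sides, in electronic energy at M06-2X/6-31G(d)//B3LYP-D3(BJ)/def2-SVP in the gas phase. In electronic energy in the gas phase, the change from B3LYP-D3(BJ)/def2-SVP to M06-2X/6-31G(d)//B3LYP-D3(BJ)/def2-SVP raises the barrier, counted from the separated molecules, by 3.5 kcal/mol.

What happens with the basis set of M06-2X/6-311+G(d,p)? The saddle point now stands at an 11.5 kcal/mol barrier above the separated molecules, in electronic energy at M06-2X/6-311+G(d,p)//B3LYP-D3(BJ)/def2-SVP in the gas phase. The two sides stand at a reaction energy that comes to -82.0 kcal/mol between the separate, relaxed molecules of the two sides, in electronic energy at M06-2X/6-311+G(d,p)//B3LYP-D3(BJ)/def2-SVP in the gas phase. In electronic energy in the gas phase, the change from B3LYP-D3(BJ)/def2-SVP to M06-2X/6-311+G(d,p)//B3LYP-D3(BJ)/def2-SVP raises the barrier, counted from the separated molecules, by 5.2 kcal/mol.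

Two levels remain, and ωB97X-D/def2-SVP is the next. Its single points yield a 9.9 kcal/mol barrier above the separated molecules, in electronic energy at ωB97X-D/def2-SVP//B3LYP-D3(BJ)/def2-SVP in the gas phase. For the two sides they yield a reaction energy that comes to -89.1 kcal/mol between the separate, relaxed molecules of the two sides, in electronic energy at ωB97X-D/def2-SVP//B3LYP-D3(BJ)/def2-SVP in the gas phase. In electronic energy in the gas phase, the change from B3LYP-D3(BJ)/def2-SVP to ωB97X-D/def2-SVP//B3LYP-D3(BJ)/def2-SVP raises the barrier, counted from the separated molecules, by 3.6 kcal/mol.

What, lastly, does ωB97M-V/def2-TZVP return? The saddle point stands at a 10.1 kcal/mol barrier above the separated molecules, in electronic energy at ωB97M-V/def2-TZVP//B3LYP-D3(BJ)/def2-SVP in the gas phase. The two sides stand at a reaction energy that comes to -85.1 kcal/mol between the separate, relaxed molecules of the two sides, in electronic energy at ωB97M-V/def2-TZVP//B3LYP-D3(BJ)/def2-SVP in the gas phase. In electronic energy in the gas phase, the change from B3LYP-D3(BJ)/def2-SVP to ωB97M-V/def2-TZVP//B3LYP-D3(BJ)/def2-SVP raises the barrier, counted from the separated molecules, by 3.8 kcal/mol.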